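`C[CH:4]([O:2][N:3]=O)[NH2:5]`

I start with the bonds. N5-N3 forms. C4-N5 breaks. O2-N3 breaks. C4-O2 rises to a double bond. That is the whole ledger for `C[CH:4]([O:2][N:3]=O)[NH2:5]>>C[CH:4]=[O:2].O=[N:3][NH2:5]`.

Now I read the reactant, `C[CH:4]([O:2][N:3]=O)[NH2:5]`. C4 carries a methyl group, the amino nitrogen N5 and the oxygen O2. O2 is tied to N3, and N3 bears a terminal oxygen by a double bond. N5 and N3 are three bonds away from each other through C4 and O2, so the chain N5, C4, O2, N3 is already in place. I join its two ends. At the saddle point the reacting atoms then form a ring of four atoms: C4, O2, N3 and N5. I commit to that picture.

What leaves the ring? C4 keeps O2 and its methyl group and becomes `CC=O`. N5 goes with N3 and the terminal oxygen and becomes `NN=O`. One molecule in, two out. The atoms check.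

Now I need energies, and I fix the convention: the level is B3LYP-D3(BJ)/def2-SVP in the gas phase and the energies are given in electronic energy, unless something else is named; a barrier is counted from the minimum at the reactant end of the path. How high is the climb to the four-membered saddle point? The calculation gives a barrier in electronic energy above the minimum at the reactant end of the path at B3LYP-D3(BJ)/def2-SVP in the gas phase that comes to 35.6 kcal/mol. Where does the path end? The calculation gives a reaction energy of -11.5 kcal/mol in electronic energy between the minima at the two ends of the path at B3LYP-D3(BJ)/def2-SVP in the gas phase.

The saddle point and the minima on both sides stay as they were optimised. Every other level is a single point on those structures. How much does the barrier move when the level changes?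

I take away the dispersion term. The calculation gives a barrier in electronic energy above the minimum at the reactant end of the path at B3LYP/def2-SVP//B3LYP-D3(BJ)/def2-SVP in the gas phase that comes to 36.1 kcal/mol. For the shift, at B3LYP-D3(BJ)/def2-SVP, in electronic energy, the D3(BJ) dispersion term moves the barrier, counted from the minimum at the reactant end of the path, by 0.6 kcal/mol, which counts as about the same. For the two ends of the path the calculation then gives a reaction energy of -12.8 kcal/mol in electronic energy between the minima at the two ends of the path at B3LYP/def2-SVP//B3LYP-D3(BJ)/def2-SVP in the gas phase.

Next I change to the remaining level. The calculation gives a barrier in electronic energy above the minimum at the reactant end of the path at M06-2X/def2-TZVP//B3LYP-D3(BJ)/def2-SVP in the gas phase that comes to 42.6 kcal/mol. For the two ends of the path it gives a reaction energy of -5.7 kcal/mol in electronic energy between the minima at the two ends of the path at M06-2X/def2-TZVP//B3LYP-D3(BJ)/def2-SVP in the gas phase. As for the shift against the level of the geometry, in electronic energy in the gas phase, the change from B3LYP-D3(BJ)/def2-SVP to M06-2X/def2-TZVP//B3LYP-D3(BJ)/def2-SVP raises the barrier, counted from the minimum at the reactant end of the path, by 7.0 kcal/mol.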